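The phenyl member: `C1CC12[CH:8]=[CH:6][CH:5]=[CH:9]2.C[C:1](c1ccccc1)=[S:4]>>C[C@@:1]1(c2ccccc2)[C@@H:8]2C3(CC3)[C@@H:9]([CH:5]=[CH:6]2)[S:4]1`

The 2-furyl member: `C1CC12[CH:8]=[CH:6][CH:5]=[CH:9]2.C[C:1](c1ccco1)=[S:4]>>C[C@@:1]1(c2ccco2)[C@@H:8]2C3(CC3)[C@@H:9]([CH:5]=[CH:6]2)[S:4]1`

The pair shown is made of two reactions of a single class: each time, from left to right as drawn, a hetero-Diels-Alder reaction of a diene with a thiocarbonyl compound.

Same in both: the diene on the left-hand side, a five-membered carbon ring with double bonds C8-C6 and C5-C9, whose remaining ring carbon, bonded to C8 and C9, is also a member of a cyclopropane ring. Same as well: the core of the partner, a thiocarbonyl carbon C1 double-bonded to sulfur S4 and carrying a methyl group. On the right-hand side of each reaction stands a single bridged bicyclic molecule. It has two new bonds, C8-C1 and C9-S4, in both members. These close a six-membered ring through C1, C8, C6, C5, C9 and S4, and the carbon shared with the cyclopropane ring now bridges C8 and C9. No bonded pair of atoms comes apart: C8-C6, C5-C9 and C1-S4 each drop to a single bond, and C6-C5 rises to a double bond.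

The one change between the members is the group on C1. In the phenyl member it is a six-membered carbon ring; in the 2-furyl member it is a five-membered ring with one oxygen, attached through the carbon next to that oxygen. On both sides of each reaction this group stands directly on C1, an atom whose bonds change: on the left C1 carries it beside the double bond to S4, on the right beside the new bond to C8 and the single bond to S4.

For both members the reaction energy is taken between the separate, relaxed molecules of the two sides, right-hand side less left-hand side; what is compared throughout is the electronic reaction energy at B3LYP-D3(BJ)/def2-SVP; reactants and products keep their gas-phase structures, and the solvent model is applied to these in a single-point calculation; two reaction energies within 1.0 kcal/mol of each other are too close to call; otherwise the more negative one is named as the lower.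

The phenyl member has a reaction energy of -18.7 kcal/mol in the gas phase, the 2-furyl member one of -17.0 kcal/mol; the phenyl member's reaction energy is the lower of the two, by 1.7 kcal/mol.

In a conductor-like polarizable continuum model of acetonitrile the phenyl member shows a reaction energy of -16.4 kcal/mol, the 2-furyl member one of -14.3 kcal/mol; the phenyl member's reaction energy is the lower of the two, by 2.1 kcal/mol.

On paper, the 2-furyl member's reaction forwards and the phenyl member's backwards add up to an exchange, whose energy is the 2-furyl member's reaction energy less the phenyl member's.

The phenyl member's reaction energy shifts by +2.3 kcal/mol between the gas phase and the conductor-like model of acetonitrile; the 2-furyl member's shifts by +2.7 kcal/mol; the difference between the two changes by 0.4 kcal/mol, from +1.7 kcal/mol to +2.1 kcal/mol.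

The count for this class covers 32 pairs built from 54 reactions: by size, reaction energies shift by 1.5 kcal/mol in the median and differences change by 0.2 kcal/mol; eight in ten differences change by no more than 0.5 kcal/mol; 26 pairs can be ranked in the gas phase, and in the conductor-like model of acetonitrile the ranking is unchanged in 26, reversed in none and lost, as too close, in none; this pair was itself counted for the class.

For one more pair from the class, take the difference in the conductor-like model of acetonitrile to be its value in the gas phase: within 0.5 kcal/mol of that value eight times out of ten; the lower member stays the lower in 26 of 26 pairs that can be ranked; a difference changes by 0.2 kcal/mol in the median, a reaction energy on its own shifts by 1.5 kcal/mol: at least twice as much; agreement between the two settings is counted; the accuracy of the continuum model is a separate matter.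

Carried over unchanged, this pair's difference would be off by 0.4 kcal/mol, within the 0.5 kcal/mol allowed; the ranking is the same both times: the phenyl member lies lower in the gas phase and in the conductor-like model of acetonitrile.

How often such an estimate holds was counted on some computed cases of the class; for further cases it may hold less often.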